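The forecaster saw only the structures, the bonds that change, the level and the medium, and it saw no energy, length or charge. The step as drawn is `[CH:1]#[N+:7][S-:6].C[C:3](C)=[CH:9]C=O>>C[C:3]1(C)[CH:1]=[N:7][S:6][C@@H:9]1C=O`. As drawn, from left to right, this step is a 1,3-dipolar cycloaddition of a nitrile sulfide to an alkene. Partner A is `[CH:1]#[N+:7][S-:6]`, which bears C1, S6 and N7, and partner B is `C[C:3](C)=[CH:9]C=O`, which bears C3 and C9. In partner A, C1 and S6 are the two ends of the chain, each joined to N7. In partner B, two methyl groups stand on C3 and the aldehyde group stands on C9. The new bonds are C1-C3 and S6-C9, C1-N7 drops from a triple to a double bond, and C3-C9 drops to a single bond. The product is a five-membered ring in which sulfur and nitrogen are neighbours. Neither the height of the saddle point nor the distances across it can be read off these drawings.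

The forecaster reasoned that the two methyl groups on C3 would hold C1 away. It argued that C1 would be the electrophilic end of the dipole and that C3 would be electron-poor, which should work against a short contact. Sulfur was thought to settle at C9, where the aldehyde group should withdraw electron density. Bonds to sulfur should be long in any case, so S6-C9 was expected to be the longer of the two forming bonds. The forecaster inferred an early transition state from two bonds that should still be well over their final lengths. The forecaster judged the nitrile sulfide to be a highly reactive dipole and expected the aldehyde group to activate the alkene. It expected the two methyl groups on C3 to push the barrier up somewhat.

The transition state in the calculation has the s-cis shape, with the oxygen of the carbonyl group on C9 on the same side of its bond to C9 as the double bond C3-C9. This saddle point shows a single imaginary frequency of 332i cm-1, and the path runs in one stage. The optimised structure has C1-C3 measuring 2.17 Å at the transition state. The forecast of 2.35 Å for C1-C3 came out 0.18 Å too long. The second contact stands at S6-C9 measuring 2.89 Å. The forecast of 2.50 Å for S6-C9 came out 0.39 Å too short. The path ends with C1-C3 measuring 1.53 Å at the product end of the path and S6-C9 measuring 1.88 Å.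

For the bonding, charges are IAO charges and bond orders are Wiberg bond orders in the IAO basis, at B3LYP-D3(BJ)/def2-SVP. Across the two contacts, the bond order of C1-C3 at the transition state, 0.31, is larger than that of S6-C9, 0.18. Within the partners stand a bond order of 2.22 for C1-N7 at the transition state and a bond order of 1.50 for C3-C9. The motion across the saddle point has its own measure: of the stretching of the two forming bonds in the imaginary mode, C1-C3 makes up 87%. As for the sequence, along the path C1-C3 changes before S6-C9. Taking each new bond on its own, C1-C3 has covered 32% of the way to its product bond order at the transition state, and S6-C9 has covered 20% of the way to its product bond order. Over the pair, the two forming bonds have made 26% of their change in bond order on average. On the position of the saddle point along the path, the blind forecast that the transition state would be early holds: this is an early transition state.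

Between the partners, partner A has given up 0.06 e of charge at the transition state, and partner B has taken up 0.06 e of charge at the transition state. The sulfur end of the chain carries -0.09 e on S6 at the reactant end of the path, then 0.07 e on S6 at the transition state. Among the frontier orbitals, the gap from the HOMO of partner A to the LUMO of partner B at B3LYP-D3(BJ)/def2-SVP, 4.5 eV, is smaller than the gap from the HOMO of partner B to the LUMO of partner A at B3LYP-D3(BJ)/def2-SVP, 6.1 eV.

Energies come next, and barriers are counted from the separated molecules; unless something else is named they are given in electronic energy with zero-point energy, in the gas phase, at ωB97M-V/def2-TZVP//B3LYP-D3(BJ)/def2-SVP. For the step as a whole the calculation has a reaction energy in electronic energy with zero-point energy between the separate, relaxed molecules of the two sides at ωB97M-V/def2-TZVP//B3LYP-D3(BJ)/def2-SVP in the gas phase that comes to -44.7 kcal/mol. The energy of the saddle point comes apart into distortion and interaction. The 12.6 kcal/mol of electronic energy to distort partner A, the 6.3 kcal/mol of electronic energy to distort partner B and the electronic interaction energy of -14.7 kcal/mol between them add up to the barrier of 4.2 kcal/mol in electronic energy above the separated molecules at B3LYP-D3(BJ)/def2-SVP in the gas phase. The step carries a barrier of 10.7 kcal/mol in electronic energy with zero-point energy above the separated molecules at ωB97M-V/def2-TZVP//B3LYP-D3(BJ)/def2-SVP in the gas phase. The blind forecast of 15.0 kcal/mol for the barrier in electronic energy with zero-point energy above the separated molecules at ωB97M-V/def2-TZVP//B3LYP-D3(BJ)/def2-SVP in the gas phase came out 4.3 kcal/mol too high.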